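What can be read off the drawings alone? The enol `C/[CH:8]=[CH:1]\O` carries a methyl group on C8 and a hydroxyl group on C1, and these two carbons share the double bond. The amide `N[CH:5]=[O:3]` has one carbon, C5, which holds the amino group, the hydrogen H5 and the doubly bonded oxygen O3. In the product `C[CH2:8][CH:1](O)[O:3][C-:5]=[NH2+]` the former H5 sits on C8 and O3 sits on C1. So C8-H5 forms, C1-O3 forms and C5-H5 breaks. C1-C8 and C5-O3 drop to single bonds, and the bond from C5 to nitrogen rises to a double bond. The product is drawn with a negative formal charge on C5 and a positive one on nitrogen. The reacting atoms C8, C1, O3, C5 and H5 close a ring of five at the transition state.

What would one expect from this alone? The forecaster reasoned that the hydrogen on C5 should be reluctant to leave, and that the charge-separated product should lie high in energy. It reasoned that the path should therefore be strongly uphill, so the barrier would be very high and the transition state late. The forecaster held that the hydrogen transfer would be the hardest event. It expected C5-H5 to change before C1-O3, and it expected the carbon-oxygen bond to close only in a second stage on the way to the product.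

Each of these guesses needs a number. Two conventions have to be fixed beforehand. On the energies: unless something else is named, an energy here is an electronic energy at B3LYP-D3(BJ)/def2-SVP in the gas phase, and a barrier is counted from the complex of the two partners. On the bonds: the charges are IAO charges and the bond orders are of Wiberg's kind, in the IAO basis.

Where do H5 and O3 stand on the way up to the top? The calculation places a point there: 27% into the stretch of the path in which the bonds change, the electronic energy at B3LYP-D3(BJ)/def2-SVP in the gas phase stands at 41.6 kcal/mol above the complex of the two partners; C8-H5 is 1.50 Å long (bond order 0.32), C1-O3 is 2.08 Å long (0.23), C5-H5 is 1.37 Å long (0.58).

How high is the top itself? The calculation gives a barrier of 45.7 kcal/mol in electronic energy above the complex of the two partners at B3LYP-D3(BJ)/def2-SVP in the gas phase. A second level on the same geometry gives a barrier of 49.0 kcal/mol in electronic energy above the complex of the two partners at ωB97M-V/def2-TZVP//B3LYP-D3(BJ)/def2-SVP in the gas phase. On the height: the blind forecast of 52.0 kcal/mol for the barrier in electronic energy above the complex of the two partners at B3LYP-D3(BJ)/def2-SVP in the gas phase came out 6.3 kcal/mol too high.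

Where on the path does this top lie? By the calculation, the transition state comes at 37% of the stretch of the path in which the bonds change. On its position: the blind forecast that the transition state would be late does not hold: judged by how far the bond changes have come, the transition state is central.

How do the two new bonds compare at that place? The calculation finds that at the transition state, C1-O3 is less advanced than C8-H5.

What is left to look at beyond the top is the distance between C1 and O3, and whatever still holds H5 to C5. A point on the far side shows both: 75% into the stretch of the path in which the bonds change, the electronic energy at B3LYP-D3(BJ)/def2-SVP in the gas phase stands at 38.1 kcal/mol above the complex of the two partners; C8-H5 is 1.12 Å long (bond order 0.82), C1-O3 is 1.69 Å long (0.69), C5-H5 is 1.94 Å long (0.10).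

Does the closing of the carbon-oxygen bond make a separate part of the path? On the shape: the blind forecast that the path would run in two stages does not hold: the path has a single stage.

There remains the question of which bond goes when. The calculation marks each bond's midpoint: C5-H5 is half changed at 31% of the stretch of the path in which the bonds change, and C1-O3 is half changed at 45% of that stretch. On the sequence: the blind forecast that C5-H5 would change before C1-O3 along the path has the numbers leaning its way: they put C5-H5 ahead, though not by enough on every measure for a firm call.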